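Start at the reactant end of the path, with the drawing and nothing else: `C[C:5]1(C)[CH2:4][N:7](c2ccc(C#N)cc2)[C:3]1=O>>C[C:5](C)=[CH2:4].N#Cc1ccc([N:7]=[C:3]=O)cc1`. On the left stands one molecule with a four-membered ring, and its ring atoms can be read off the labels: C3, C5, C4 and N7. C3 bears the carbonyl oxygen. C5 bears two methyl groups. C4 is a methylene carbon. N7 bears a benzene ring with a cyano group para to it. On the right stand two molecules. One holds C5 and C4, with both methyl groups on C5. The other holds N7 and C3, with the carbonyl oxygen on C3 and the cyanophenyl ring on N7. Count the atoms to be sure: every heavy atom on the left reappears on the right, and nothing is added or lost. Of the four ring bonds, two break and two remain as links inside the new molecules. C5-C3 breaks and C4-N7 breaks. C5-C4 rises to a double bond, and N7-C3 rises to a double bond. The four-membered ring is gone on the right, and the benzene ring is the only ring left.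

The step drawn here, read from left to right, is a [2+2] cycloreversion of a beta-lactam to an alkene and an isocyanate.

The drawing leaves three matters open: how high the path climbs, where its transition state stands, and how the two breaking bonds share the work. Any number needs its terms pinned down. Unless something else is named, an energy here is an electronic energy at B3LYP-D3(BJ)/def2-SVP in the gas phase and a barrier is counted from the minimum at the reactant end of the path. The charges are IAO charges and the bond orders are of Wiberg's kind, in the IAO basis.

What do C5-C3 and C4-N7 measure at the opening of the stretch, and at what energy? Once 4% of the stretch of the path in which the bonds change lies behind, the electronic energy at B3LYP-D3(BJ)/def2-SVP in the gas phase has come to 26.1 kcal/mol above the minimum at the reactant end of the path; C5-C3 measures 1.53 Å (bond order 0.90), C4-N7 measures 1.73 Å (0.87).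

Where does the transition state lie? The transition state lies at 65% of the stretch of the path in which the bonds change. Is that placing early or late once the breaking bonds are asked directly? Early or late is judged here by the bond orders: on average the two breaking bonds have come 65% of their way at the transition state (early under 40%, late over 60%), which makes it late; the place on the way, in per cent of the stretch, is a second measure.

And how high does the path go to reach it? In the calculation the climb comes out as a 56.9 kcal/mol barrier in electronic energy above the minimum at the reactant end of the path at B3LYP-D3(BJ)/def2-SVP in the gas phase. The same saddle point carries a 59.7 kcal/mol barrier in electronic energy above the minimum at the reactant end of the path at ωB97M-V/def2-TZVP//B3LYP-D3(BJ)/def2-SVP in the gas phase.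

Do C5-C3 and C4-N7 change together, or one after the other? Along the path C5-C3 lags behind C4-N7. At what place on the stretch does each reach its midpoint? C4-N7 has made half of its change by 48% of the stretch of the path in which the bonds change, and C5-C3 has made half of its change by 65% of that stretch.

What remains of C5-C3 and C4-N7 further on? Once 73% of the stretch of the path in which the bonds change lies behind, the electronic energy at B3LYP-D3(BJ)/def2-SVP in the gas phase has come to 55.6 kcal/mol above the minimum at the reactant end of the path; C5-C3 measures 2.00 Å (bond order 0.32), C4-N7 measures 2.30 Å (0.10).

The path goes on beyond the point at 73% of that stretch: the energy there is still 41.4 kcal/mol above the minimum at the product end of the path. The calculation arrives at a reaction energy that comes to 14.2 kcal/mol in electronic energy between the minima at the two ends of the path at B3LYP-D3(BJ)/def2-SVP in the gas phase.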